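The question is how high the barrier of this step is, given that one saddle point can be quoted as several numbers. The ring in which the bonds change holds five atoms, and the reaction as drawn shows them: `c1csc([C:1]#[N+:3][O-:5])c1.CNC(=O)[CH:9]=[CH2:2]>>CNC(=O)[C@@H:9]1[O:5][N:3]=[C:1](c2cccs2)[CH2:2]1`. C1, N3 and O5 belong to `[O-:5][N+:3]#[C:1]c1cccs1`, and C2 and C9 belong to `[CH2:2]=[CH:9]C(=O)NC`. C1-C2 and O5-C9 are the two new bonds, C1-N3 drops from a triple to a double bond, and C2-C9 drops to a single bond. The step drawn here, read from left to right, is a 1,3-dipolar cycloaddition of a nitrile oxide to an alkene. The transition state is s-cis: the non-reacting carbonyl group on C9 has its oxygen on the same side of its bond to C9 as the double bond C2-C9.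

How high is this saddle point, in which kind of energy, and counted from which zero? Energies are given in electronic energy at ωB97M-V/def2-TZVP//B3LYP-D3(BJ)/def2-SVP in the gas phase and a barrier is counted from the separated molecules, unless something else is named. On that footing the step has a barrier that comes to 9.9 kcal/mol above the separated molecules, in electronic energy at ωB97M-V/def2-TZVP//B3LYP-D3(BJ)/def2-SVP in the gas phase.

Zero-point energy is the next term to enter, and the step then shows a barrier that comes to 10.6 kcal/mol above the separated molecules, in electronic energy with zero-point energy at ωB97M-V/def2-TZVP//B3LYP-D3(BJ)/def2-SVP in the gas phase. The enthalpy of activation is the difference in enthalpy between the saddle point and the starting point of the count. For this step the calculation finds a barrier that comes to 10.3 kcal/mol above the separated molecules, in enthalpy at ωB97M-V/def2-TZVP//B3LYP-D3(BJ)/def2-SVP in the gas phase. Free energy comes next, in its harmonic form, as a barrier that comes to 22.5 kcal/mol above the separated molecules, in free energy (harmonic, 1 atm) at ωB97M-V/def2-TZVP//B3LYP-D3(BJ)/def2-SVP in the gas phase. At B3LYP-D3(BJ)/def2-SVP in the gas phase, free energy (harmonic, 1 atm) in place of electronic energy raises the barrier, counted from the separated molecules, by 12.6 kcal/mol. The treatment of the low modes is the following term, and it brings a barrier that comes to 24.0 kcal/mol above the separated molecules, in free energy (low modes after Grimme, 1 atm) at ωB97M-V/def2-TZVP//B3LYP-D3(BJ)/def2-SVP in the gas phase. The standard state is the last term to change. The harmonic treatment then has a barrier that comes to 20.6 kcal/mol above the separated molecules, in free energy (harmonic, 1 M) at ωB97M-V/def2-TZVP//B3LYP-D3(BJ)/def2-SVP in the gas phase. With the low modes after Grimme, the step has a barrier that comes to 22.1 kcal/mol above the separated molecules, in free energy (low modes after Grimme, 1 M) at ωB97M-V/def2-TZVP//B3LYP-D3(BJ)/def2-SVP in the gas phase.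

From where is the barrier counted? The two partners also form a complex at the reactant end of the path, and the count can start there. Counted from the complex of the two partners the barrier in electronic energy at B3LYP-D3(BJ)/def2-SVP in the gas phase is 12.6 kcal/mol higher than counted from the separated molecules. The depth of the complex is no sharp number here: in a double-zeta basis close partners borrow each other's basis functions, and that lowers both the complex and the transition state by a few kcal/mol against the separated molecules. This complex is a minimum, and so a starting point of its own. Counted from it, the step shows a barrier that comes to 19.9 kcal/mol above the complex of the two partners, in electronic energy at ωB97M-V/def2-TZVP//B3LYP-D3(BJ)/def2-SVP in the gas phase. From the same complex, the free-energy count comes out as a barrier that comes to 20.6 kcal/mol above the complex of the two partners, in free energy (harmonic, 1 M) at ωB97M-V/def2-TZVP//B3LYP-D3(BJ)/def2-SVP in the gas phase.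

The step leads to `CNC(=O)[C@H:9]1[CH2:2][C:1](c2cccs2)=[N:3][O:5]1`, in which C1-C2 and O5-C9 close the ring. The path has a -44.7 kcal/mol reaction energy between the minima at the two ends of the path, in electronic energy at ωB97M-V/def2-TZVP//B3LYP-D3(BJ)/def2-SVP in the gas phase. The step shows a -34.9 kcal/mol reaction energy between the minima at the two ends of the path, in electronic energy at B3LYP-D3(BJ)/def2-SVP in the gas phase.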